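As drawn, `C[SiH:3](C)[CH2:4]/[CH:2]=[CH:7]/c1ccc(Br)cc1>>C[SiH:3](C)[C@@H:7](c1ccc(Br)cc1)[CH:2]=[CH2:4]` has a dimethylsilyl group on the methylene carbon C4 and a para-bromophenyl group on the alkene carbon C7.

The step drawn here, read from left to right, is a 1,3-silyl shift of an allylsilane.

Si3 carries two methyl groups and one hydrogen, and its fourth bond goes to C4. C4 has two hydrogens and is joined by a single bond to C2, which bears one hydrogen. C2 and C7 share the double bond of the reactant, drawn trans, with C4 at one end and the aryl ring at the other. This double bond stands directly on the aryl ring. C7 bears one hydrogen and that ring, a six-membered carbon ring with bromine para to C7. The reactant has no stereocentre as drawn. C4 and C7 are both bonded to C2 and not to each other, so C4, C2 and C7 form a chain of three carbons, with Si3 attached at its C4 end. Reactant and product are isomers, and neither side carries a formal charge.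

Four bonds change. Si3-C4 breaks, and Si3-C7 forms as a new bond. C4-C2 rises to a double bond, and C2-C7 drops to a single bond. The methyl groups and the hydrogen on Si3 remain bonded as drawn, as do the aryl ring and its bromine.

What is new in the product, `[CH2:4]=[CH:2][C@H:7](c1ccc(Br)cc1)[SiH:3](C)C`, is the attachment of Si3 to C7, which now bears Si3, the aryl ring, C2 and one hydrogen, and is drawn with a defined configuration. C4 is now a terminal methylene end, double-bonded to C2, and C7 separates this double bond from the aryl ring.

Counted from the reactant at its lowest located minimum; in this class one molecule passes through the saddle point; all at B3LYP-D3(BJ)/def2-SVP in the gas phase, the geometries and harmonic frequencies too. The energy that vibrations keep at absolute zero, the zero-point energy, differs between starting point and saddle point: that difference is added. In electronic energy 47.8 kcal/mol, with zero-point energy 46.7 kcal/mol: this reaction's correction comes to -1.1 kcal/mol. 145 reactions counted for the class: a median correction of -1.1 kcal/mol, four in five between -1.3 kcal/mol and -0.9 kcal/mol. What to try on a further reaction of the class: take off 1.1 kcal/mol, allow a margin of 0.2 kcal/mol; at least four cases in five stayed inside that. Here: 47.8 kcal/mol less 1.1 kcal/mol leaves 46.7 kcal/mol, against 46.7 kcal/mol computed: 0.0 kcal/mol apart, inside the margin.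

How often such an estimate holds was counted on some computed cases of the class; for further cases it may hold less often.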